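`FC(F)(F)[C:3]#[N+:5][O-:4].COC[C:1]#[CH:6]>>COC[c:1]1[c:3](C(F)(F)F)[n:5][o:4][cH:6]1`

`FC(F)(F)[C:3]#[N+:5][O-:4].COB(OC)[C:1]#[CH:6]>>COB(OC)[c:1]1[c:3](C(F)(F)F)[n:5][o:4][cH:6]1`

As drawn, from left to right, either reaction is a 1,3-dipolar cycloaddition of a nitrile oxide to an alkyne.

One change between the two drawings: the group on C1, an atom that gains a bond in the reaction. The methoxymethyl member has a methylene carbon bonded to C1, then the ether oxygen and a methyl group at the end of the chain. The dimethoxyboryl member has a boron atom bonded to C1, and that boron carries two methoxy groups. Everything else is shared. The nitrile oxide is the same molecule in both: C3 bears a trifluoromethyl group and is triple-bonded to N5, N5 carries the formal positive charge, and O4, bonded to N5, carries the formal negative charge. The alkyne is terminal in both: C1 is triple-bonded to C6, and C6 bears a hydrogen. Two bonds form, C3-C1 and O4-C6. No bond breaks as drawn; C3-N5 and C1-C6 stay on as bonds of the new ring. Both products are isoxazoles, five-membered rings running C1, C3, N5, O4, C6, with the trifluoromethyl group on C3, the hydrogen on C6, and no formal charges left.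

Electronic energy and the level B3LYP-D3(BJ)/def2-SVP apply to every barrier here; no structure is optimised anew in the solvent model: the geometries are the gas-phase ones; no lower barrier is named where the two lie within 1.0 kcal/mol; both members' barriers are counted from the separated molecules.

The methoxymethyl member's barrier stands at 7.7 kcal/mol and the dimethoxyboryl member's at 5.3 kcal/mol in the gas phase; the dimethoxyboryl member's is the lower by 2.4 kcal/mol.

The barriers in a conductor-like polarizable continuum model of toluene are 8.8 kcal/mol for the methoxymethyl member and 6.5 kcal/mol for the dimethoxyboryl member; the gap is 2.3 kcal/mol, and the lower barrier is the dimethoxyboryl member's.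

The change from the gas phase to the conductor-like model of toluene moves the methoxymethyl member's barrier by +1.1 kcal/mol and the dimethoxyboryl member's by +1.2 kcal/mol; the dimethoxyboryl member's barrier less the methoxymethyl member's makes a gap of -2.4 kcal/mol before the change and of -2.3 kcal/mol after, a move of 0.1 kcal/mol.

With 182 pairs of 139 reactions of this class counted, the same change of medium moves a barrier by 1.1 kcal/mol in the median and a pair's gap by 0.2 kcal/mol, sizes without sign; eight of ten gaps move by 0.5 kcal/mol or less; 99 of the pairs have a gap that is called in the gas phase: in the conductor-like model of toluene the order is kept in 92 of these, turned round in none and too close to call in 7; the count takes in this pair too.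

When a further pair of the class is taken up, the gap in the gas phase carries over to the conductor-like model of toluene as it is, within 0.5 kcal/mol in eight cases of ten; a barrier by itself moves by 1.1 kcal/mol in the median, at least twice as far as a gap (0.2 kcal/mol); the 0.5 kcal/mol comes from the spread of the gaps' moves and says nothing of the error of the continuum model.

This pair's gap moves by 0.1 kcal/mol, within the allowance of 0.5 kcal/mol; the pair's order holds: the dimethoxyboryl member has the lower barrier in the gas phase and in the conductor-like model of toluene.

How often such an estimate holds was counted on some computed cases of the class; for further cases it may hold less often.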